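On the left of `CC1(C[Si](C)(C)C)C[C:7](=[O+:9][O-:2])C1>>C[Si](C)(C)C[C@]1(C)C[C@@:7]2(C1)[O:9][O:2]2`, C7 is a member of a four-membered carbon ring. Its two ring neighbours are methylene groups, and the ring carbon across from C7 carries a methyl group and a trimethylsilylmethyl group. C7 bears no hydrogen. It is double-bonded to O9, which holds a formal positive charge, and O9 is bonded to the terminal O2, which holds a formal negative charge.

What must change between the two sides? C7-O2 forms and C7-O9 drops to a single bond. The right side has no formal charges. Its three-membered ring of one carbon and two oxygens shares C7 with the four-membered carbon ring, which is still there, with its methyl and trimethylsilylmethyl groups on the same carbon. As drawn, from left to right, this step is a closure of a carbonyl oxide to a dioxirane.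

Where does the path come from? The saddle point and the minima on both sides were optimised at B3LYP-D3(BJ)/def2-SVP in gas phase, and each other level named next is a single point on those structures. Two questions are open. How high is the barrier at each level? And how far does each single-point barrier lie from the value at the level of the geometry?

Start with the height. Here the level is B3LYP-D3(BJ)/def2-SVP in the gas phase, energies are told in electronic energy and a barrier is measured from the reactant at its lowest located minimum, save where something else is named. For the closure of the ring, the calculation finds a 20.1 kcal/mol barrier in electronic energy above the reactant at its lowest located minimum at B3LYP-D3(BJ)/def2-SVP in the gas phase. A first single point gives an 18.9 kcal/mol barrier in electronic energy above the reactant at its lowest located minimum at B3LYP/6-31G(d)//B3LYP-D3(BJ)/def2-SVP in the gas phase. A second single point comes to a 19.3 kcal/mol barrier in electronic energy above the reactant at its lowest located minimum at B3LYP-D3(BJ)/def2-TZVP//B3LYP-D3(BJ)/def2-SVP in the gas phase.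

What separates the two ends of the step? At the level of the geometry, the closure has a -21.3 kcal/mol reaction energy in electronic energy between the reactant and the product, each at its lowest located minimum at B3LYP-D3(BJ)/def2-SVP in the gas phase. The first single point brings a -21.9 kcal/mol reaction energy in electronic energy between the reactant and the product, each at its lowest located minimum at B3LYP/6-31G(d)//B3LYP-D3(BJ)/def2-SVP in the gas phase. The second single point brings a -18.7 kcal/mol reaction energy in electronic energy between the reactant and the product, each at its lowest located minimum at B3LYP-D3(BJ)/def2-TZVP//B3LYP-D3(BJ)/def2-SVP in the gas phase.

That leaves the distance of each single-point barrier from the value at the level of the geometry, taken in the same sequence. For the first single point, in electronic energy in the gas phase, the change from B3LYP-D3(BJ)/def2-SVP to B3LYP/6-31G(d)//B3LYP-D3(BJ)/def2-SVP lowers the barrier, counted from the reactant at its lowest located minimum, by 1.2 kcal/mol. For the second, in electronic energy in the gas phase, the change from B3LYP-D3(BJ)/def2-SVP to B3LYP-D3(BJ)/def2-TZVP//B3LYP-D3(BJ)/def2-SVP moves the barrier, counted from the reactant at its lowest located minimum, by 0.8 kcal/mol: the two values count as about the same.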